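`[Rh+2:4]<-1<-2<-3<-4(<-[c]5([c]1(C)[c]4([c]3([c-]25C)C)C)C)([O:1]C(=[O:6])C)<-[n:5]1c(cn2c(c(C(=O)/C=C/c3ccncc3)cc2)c1)-c1[cH:3]cccc1`

Next to the metal sits N5, a nitrogen of a pyrazine ring fused to a pyrrole ring. The pyrazine carbon bonded to N5 carries a phenyl group, and C3, an ortho carbon of that phenyl, still holds H3. Here is the step as drawn: `[Rh+2:4]<-1<-2<-3<-4(<-[c]5([c]1(C)[c]4([c]3([c-]25C)C)C)C)([O:1]C(=[O:6])C)<-[n:5]1c(cn2c(c(C(=O)/C=C/c3ccncc3)cc2)c1)-c1[cH:3]cccc1>>[Rh+2:4]1<-2<-3<-4<-5(<-[n:5]6c(cn7c(c6)c(cc7)C(=O)/C=C/c6ccncc6)-c6[c:3]1cccc6)(<-[O:1]=C(C)[OH:6])<-[c]1([c]2([c-]5([c]3(C)[c]41C)C)C)C`. At the start Rh4 holds pentamethylcyclopentadienyl and acetate. O1 is the acetate oxygen on the metal, and O6 is the carbonyl oxygen of the same acetate, with its own bond to the acetate carbon and nothing else. What happens here is a metalation of an aromatic carbon by rhodium, with the proton passed to a bound carboxylate. The pyrrole ring also carries a ketone, and from that ketone a carbon chain with a double bond runs out to a pyridine ring. That chain stays away from the metal in the drawing. Behind both geometries and energies stands OrbMol v2 (a neural network potential). In the drawing Rh4-C3 and H3-O6 form while C3-H3 breaks. The new ring runs through Rh4, C3, the neighbouring phenyl carbon, the pyrazine carbon and N5, then back to the metal. At the end the acetate has become acetic acid, held on the metal through O1, with the former H3 on O6. At the start C3 is within reach of Rh4, a contact that is not drawn. The system is a cation with one charge, treated without a counterion.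

The drawing leaves several things open, my friend. How far has the metal reached toward C3 at the saddle point, and how far along its way is H3 by then? Does the acetate loosen its hold on the metal, and what happens to the hold of N5? How much does the step cost, and which minimum lies deeper?

Rh4-C3 runs from 2.60 Å at the start to 2.22 Å in the transition structure and to 2.04 Å at the end. C3-H3 is 1.10 Å at the start and 1.35 Å at the saddle point. H3-O6 is 1.32 Å in the transition structure and 0.98 Å at the end. The angle C3-H3-O6 measures 165° in the transition structure. H3 makes that passage between C3 and O6 while the acetate stays on the metal through O1. Rh4-O1 passes from 2.05 Å at the start to 2.10 Å in the transition state and to 2.18 Å at the end. Rh4-N5 is 2.09 Å at the saddle, against 2.10 Å at the start and 2.09 Å at the end. The angle O1-Rh4-C3 measures 102° in the transition state, and the angle N5-Rh4-C3 passes from 77° at the saddle to 79° at the end. Opening the carboxylate chelate comes before this step and is not in the barrier. OrbMol v2 was fitted to ωB97M-V/def2-TZVPD; a small network taught at this level on similar steps corrected the electronic energies. Electronic energies contain no zero-point energy, while a hydrogen moves in this step. Gas-phase electronic energy is meant, counted from the starting minimum. The step asks for an activation barrier of 7.6 kcal/mol. The path started from a single starting conformer. The second minimum sits 7.9 kcal/mol below the first. The new metal ring, with its acetic acid in place, sits behind a return barrier of 15.5 kcal/mol.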